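Which bonds change in `CC(=O)N(C)[C:5](=[CH2:8])[CH2:2][N+:4](C)(C)[O-:3]>>CC(=O)N(C)[C:5]([CH2:8][O:3][N:4](C)C)=[CH2:2]`, and where does the barrier of this step stand among the steps of its class?

C8-O3 has to form and C2-N4 has to break. As drawn, from left to right, this step is a [2,3]-Meisenheimer rearrangement of an allylic amine oxide. The reactant `[CH2:8]=[C:5]([CH2:2][N+:4](C)(C)[O-:3])N(C)C(C)=O` is a neutral molecule with two formal charges, both in one group: N4 is a positively charged nitrogen bearing two methyl groups, C2 and O3, and O3 is a negatively charged oxygen with N4 as its only neighbour. C2 is a methylene carbon that links N4 to C5. C5 carries C2, an amide nitrogen with a methyl group and an acetyl group on it, and a double bond to C8, a terminal methylene carbon. The chain O3, N4, C2, C5, C8 joins the two atoms of the new bond. C5-C2 rises to a double bond and C8-C5 drops to a single bond. In the product `[CH2:2]=[C:5]([CH2:8][O:3][N:4](C)C)N(C)C(C)=O`, C8 is a methylene carbon bearing O3, N4 is a neutral nitrogen, and C2 is a terminal methylene carbon.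

Geometries from B3LYP-D3(BJ)/def2-SVP; on them electronic energies in the gas phase, barriers from the reactant at its lowest located minimum. The barrier of this step: 13.4 kcal/mol at B3LYP-D3(BJ)/def2-SVP; 15.0 kcal/mol at B3LYP-D3(BJ)/def2-TZVP; the move, +1.6 kcal/mol. The moves of 91 steps computed alike in its class have the median +2.3 kcal/mol; eight of ten of those steps lie between +0.9 kcal/mol and +3.3 kcal/mol: this step lies inside that span. On a next step computed alike the B3LYP-D3(BJ)/def2-SVP barrier and the class's median together estimate the barrier that B3LYP-D3(BJ)/def2-TZVP would give, allowance 1.4 kcal/mol: the sum lay that near in eight of ten or more of the steps counted. By themselves this step's two barriers differ by 1.6 kcal/mol; once the median is added the distance is 0.7 kcal/mol (the sum: 15.7 kcal/mol): within the allowance. This step belongs to the 91 steps counted. This step's barrier is better taken from ωB97M-V/def2-TZVP, which on the same geometries gives 24.0 kcal/mol.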